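`[Cl:7][C:3][Cl:6].COC(=O)OC(C)(C)[C:5]#[CH:4]>>COC(=O)OC(C)(C)[C:5]1=[CH:4][C:3]1([Cl:7])[Cl:6]`

`[Cl:7][C:3][Cl:6].CC(=O)OCC(C)(C)[C:5]#[CH:4]>>CC(=O)OCC(C)(C)[C:5]1=[CH:4][C:3]1([Cl:7])[Cl:6]`

One class holds both reactions shown: taken from left to right as drawn, either one is an addition of a singlet carbene to an alkyne (a cyclopropene forms).

Both reactions have the same carbene on the left-hand side, with C3 bonded to Cl6 and Cl7, and both have the same reacting end in the second left-hand molecule: a terminal alkyne, C4 bearing hydrogen and C5 bearing a carbon that carries two methyl groups. On the right-hand side of each reaction stands one molecule, a cyclopropene whose three ring atoms are C3, C4 and C5. The bonds C3-C4 and C3-C5 are new, present on the right-hand side alone. C4-C5 is a triple bond on the left-hand side and a double bond on the right-hand side; no bond drawn on the left-hand side is gone.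

The one change of group lies on the carbon that carries the two methyl groups: the methoxycarbonyloxy member has a methoxycarbonyloxy group there, bonded through oxygen, and the acetoxymethyl member has an acetoxymethyl group, bonded through its methylene carbon. That carbon is bonded to C5, so on each side of both reactions the changed group stands one atom removed from C5, further off than next to an atom whose bonds change.

One definition serves both members: right-hand side less left-hand side, taken between the separate, relaxed molecules of the two sides; two reaction energies within 1.0 kcal/mol of each other are too close to call; otherwise the more negative one is named as the lower; the same structures, optimised at B3LYP-D3(BJ)/def2-SVP, are used for both kinds of energy, and the harmonic frequencies come from that level; the four reaction energies are computed at B3LYP-D3(BJ)/def2-SVP for the gas phase; in the zero-point-corrected energy each molecule's electronic energy is raised by the zero-point energy of its harmonic vibrations.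

In electronic energy the reaction energy of the methoxycarbonyloxy member is -75.6 kcal/mol and that of the acetoxymethyl member -76.6 kcal/mol: too close to call, the difference being 1.0 kcal/mol.

The methoxycarbonyloxy member has a reaction energy of -71.9 kcal/mol in the zero-point-corrected energy, the acetoxymethyl member one of -73.1 kcal/mol; the difference comes to 1.2 kcal/mol, and the lower value belongs to the acetoxymethyl member.

The difference, the acetoxymethyl member's reaction energy less the methoxycarbonyloxy member's, is what a formal exchange would cost or give: the acetoxymethyl member's reaction forwards together with the methoxycarbonyloxy member's backwards.

From electronic energy to the zero-point-corrected energy, +3.7 kcal/mol is the shift of the methoxycarbonyloxy member's reaction energy and +3.5 kcal/mol that of the acetoxymethyl member's; the difference between the two changes by 0.2 kcal/mol, from -1.0 kcal/mol to -1.2 kcal/mol.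

From 147 reactions of this class 249 pairs were formed and counted: one reaction energy shifts by 3.7 kcal/mol and a pair's difference by 0.1 kcal/mol (median sizes); in eight pairs out of ten the difference changes by 0.2 kcal/mol at most; for the 101 pairs that can be ranked in electronic energy, the ranking in the zero-point-corrected energy is the same in 96, reversed in none and too close to call in 5; this pair is one of the pairs counted for the class.

In the case of one more pair from this class, estimate the difference in the zero-point-corrected energy by the one in electronic energy; eight times out of ten the two lie within 0.2 kcal/mol; of the 101 ranked pairs the ranking survives in 96; one reaction energy alone shifts by 3.7 kcal/mol in the median, at least double the 0.1 kcal/mol of a difference; the 0.2 kcal/mol reflects how the differences scatter, not how accurate the harmonic treatment is.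

Held against that rule, this pair's difference changes by 0.2 kcal/mol, within the rule's 0.2 kcal/mol; and a ranking is possible in the zero-point-corrected energy (the acetoxymethyl member lower) but not in electronic energy.

How often such an estimate holds was counted on some computed cases of the class; for further cases it may hold less often.

B3LYP-D3(BJ)/def2-SVP puts the electronic reaction energies too low: on the same geometries ωB97M-V/def2-TZVP gives -69.2 kcal/mol for the methoxycarbonyloxy member and -69.5 kcal/mol for the acetoxymethyl member.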